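Groups at the reacting atoms, read straight off the drawing: `[CH:5]#[N+:7][O-:2].CCN(C)[C:8]#[N:4]>>CCN(C)[c:8]1[o:2][n:7][cH:5][n:4]1`. As drawn, from left to right, this step is a 1,3-dipolar cycloaddition of a nitrile oxide to a nitrile.

The nitrile oxide is a chain of three heavy atoms. C5 carries one hydrogen and nothing else, and it is triple-bonded to N7; N7 bears the formal positive charge and is singly bonded to O2, which bears the formal negative charge. So the carbon end of this partner has only that hydrogen on it, and the oxygen end has no substituent at all.

The nitrile is a cyano group whose carbon, C8, sits directly on an amine nitrogen. That nitrogen carries an ethyl group and a methyl group, and it has no hydrogen. N4 is the terminal atom of the cyano group, triple-bonded to C8 and bearing no substituent. The amine nitrogen and its two alkyl groups carry no label, and the amine stands on C8 on both sides of the arrow.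

Two bonds form, both between the partners: C5-N4 and O2-C8. The drawing fixes the direction of addition: the hydrogen-bearing carbon of one partner goes to the terminal nitrogen of the other, and the oxygen goes to the carbon that bears the amine. C5-N7 drops to a double bond, and N4-C8 drops to a double bond. At the saddle point C5, N7, O2, C8 and N4 form a ring of five atoms.

The product is a neutral five-membered ring: O2 sits next to N7, C5 keeps its hydrogen between N7 and N4, and C8 keeps the amine between N4 and O2.

On geometries from B3LYP-D3(BJ)/def2-SVP throughout: electronic energies in the gas phase, with barriers from the separated molecules. This step's barrier is 15.7 kcal/mol at M06-2X/def2-TZVP and 13.9 kcal/mol at ωB97M-V/def2-TZVP: it moves by -1.8 kcal/mol. Among the 56 steps of its class computed alike the median move is -2.9 kcal/mol; between -3.3 kcal/mol and -2.1 kcal/mol lie eight of ten: this step lies over the upper end of that span. For a next step of this class computed alike: add the class's median to the barrier at M06-2X/def2-TZVP and allow for 0.8 kcal/mol: in eight of ten or more of these steps the sum lay that near the barrier at ωB97M-V/def2-TZVP. For this step the sum did not come within the allowance: 12.8 kcal/mol, 1.1 kcal/mol from its barrier at ωB97M-V/def2-TZVP; taken as it is, the barrier at M06-2X/def2-TZVP misses that at ωB97M-V/def2-TZVP by 1.8 kcal/mol; this step is itself among the 56 steps counted.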